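`C[C@@:4]12C[C@H](C=O)[C@@H:8]([N:9]=[N:7]1)[N:3]=[N:2]2`

On the board we have a methyl group on C4 and a hydrogen on C8, and the ring carbon next to C8 carries the aldehyde group. C4 also holds a methylene group, which links it to that aldehyde-bearing carbon. C4 and C8 are the two bridgeheads of the bicyclic skeleton. C4 carries N2 and N7, and C8 carries N3 and N9. N2 is double-bonded to N3 and N7 is double-bonded to N9, so two azo units span the bridgeheads.

Written out, the step is `C[C@@:4]12C[C@H](C=O)[C@@H:8]([N:9]=[N:7]1)[N:3]=[N:2]2>>C[C:4]1=[N:7][N:9]=[CH:8][C@@H](C=O)C1.[N:3]#[N:2]`. As drawn, from left to right, this step is a retro-Diels-Alder loss of dinitrogen from the bicyclic adduct of an azine and an alkene. In the drawing, C4-N2 and N3-C8 break, so N2 and N3 leave as dinitrogen. C4-N7 and C8-N9 rise to a double bond, N2-N3 rises to a triple bond, and N9-N7 drops to a single bond. What stays behind is a six-membered ring holding the aldehyde group.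

Now to what one would expect from these structures. The forecaster expected a path in one stage, through a single transition state with no intermediate. It reasoned that the two breaking bonds would behave differently. The forecaster expected C4-N2 to change before N3-C8 because the methyl-bearing C4 should carry partial positive or radical character better than C8. The methyl group should also push electron density toward the forming C4-N7 double bond. The forecaster judged that the transition state should lie early because the step should be strongly exothermic and the released dinitrogen very stable. The forecaster reasoned that the second azo unit should lower the cost of the step because the ring left behind would be conjugated.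

Let us walk along the path. What follows is electronic energy at B3LYP-D3(BJ)/def2-SVP in the gas phase wherever nothing else is named, with each barrier counted from the minimum at the reactant end of the path. By bond order is meant the Wiberg bond order in the IAO basis, by charge the IAO charge.

We begin by looking at C4-N2 and N3-C8: 2% into the stretch of the path in which the bonds change, the electronic energy at B3LYP-D3(BJ)/def2-SVP in the gas phase stands at 1.7 kcal/mol above the minimum at the reactant end of the path; C4-N2 is 1.55 Å long (bond order 0.89), N3-C8 is 1.53 Å long (0.91).

Where does the transition state lie? The transition state comes at 30% of the stretch of the path in which the bonds change. The blind forecast that the transition state would be early does not hold: judged by how far the bond changes have come at the transition state, 42% on average (under 40% early, over 60% late), the transition state is central; the per cent of the stretch says where it lies on the way, which is another measure.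

How high is that saddle point? The calculation gives a 12.5 kcal/mol barrier in electronic energy above the minimum at the reactant end of the path at ωB97M-V/def2-TZVP//B3LYP-D3(BJ)/def2-SVP in the gas phase. The path itself has a 9.4 kcal/mol barrier in electronic energy above the minimum at the reactant end of the path at B3LYP-D3(BJ)/def2-SVP in the gas phase. The blind forecast of 30.0 kcal/mol for the barrier in electronic energy above the minimum at the reactant end of the path at B3LYP-D3(BJ)/def2-SVP in the gas phase was 20.6 kcal/mol too high.

Do C4-N2 and N3-C8 change together or one after the other? The blind forecast that C4-N2 would change before N3-C8 along the path does not hold: along the path C4-N2 and N3-C8 change together. On our two bonds in turn, C4-N2 reaches half of its change at 35% of the stretch of the path in which the bonds change, and N3-C8 reaches half of its change at 36% of that stretch.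

On the shape of the path, the blind forecast that the path would run in one stage holds: the path runs in one stage.

We look once more at C4-N2 and N3-C8: 48% into the stretch of the path in which the bonds change, the electronic energy at B3LYP-D3(BJ)/def2-SVP in the gas phase stands at 4.3 kcal/mol above the minimum at the reactant end of the path; C4-N2 is 1.99 Å long (bond order 0.31), N3-C8 is 1.98 Å long (0.33).

At 48% of that stretch the path is not yet at its end: the energy there lies 40.9 kcal/mol above the minimum at the product end of the path. The calculation finds a -36.6 kcal/mol reaction energy in electronic energy between the minima at the two ends of the path at B3LYP-D3(BJ)/def2-SVP in the gas phase.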